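Bonds to track in `CN(C)[C:4]([O:6][CH2:2][C:1](c1ccco1)=[CH2:9])=[S:8]>>CN(C)[C:4](=[O:6])[S:8][CH2:9][C:1](c1ccco1)=[CH2:2]`: S8-C9 forms and O6-C2 breaks. As drawn, from left to right, this step is a concerted [3,3] rearrangement of an O-allylic thiono compound to the S-allylic thiolo compound.

Going through the left side atom by atom. The reactant is a thiocarbamate held to its allylic chain through oxygen. C4 is the thiocarbonyl carbon: it carries a dimethylamino group through the nitrogen, a double bond to S8 and a single bond to O6. O6 is bonded to C2, a methylene carbon, and C2 is joined to C1. C1 is the middle carbon of the allylic chain. It has a double bond to C9, a methylene end, and it carries a furan ring. That ring is five-membered, four carbons and one oxygen, and it is attached to C1 through the ring carbon next to the ring oxygen. Substituents at the reacting atoms, then: the dimethylamino group on C4 and the furan ring on C1. C2 and C9 carry two hydrogens each, on both sides of the arrow.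

Now the right side. The product is again a thiocarbamate, this time held to the allylic chain through sulfur. C4 is a carbonyl carbon with the same dimethylamino group, a double bond to O6 and a single bond to S8. S8 is bonded to C9, C9 is bonded to C1, and C1 keeps its furan ring. C2 is now the methylene end, double-bonded to C1. The chain has swapped its ends: the heteroatom link has moved from C2 to C9, and the alkene has moved from C9 to C2.

Bookkeeping for the rest of the drawing, all in the same step. Around C4, the C4-O6 bond rises to a double bond and S8-C4 drops to a single bond. Along the chain, C1-C9 drops to a single bond and C2-C1 rises to a double bond. The furan ring and the dimethylamino group are drawn alike on both sides. The reacting atoms are S8, C4, O6, C2, C1 and C9; at the saddle point they form a ring of six atoms, in a chair shape.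

How far a bond has come means the share that it has made of its change in Wiberg bond order between the path's two ends; energies are electronic, at B3LYP-D3(BJ)/def2-SVP, in the gas phase, counted from the minimum at the reactant end of the path. This step's barrier is 27.7 kcal/mol and its reaction energy -12.6 kcal/mol. The saddle point in numbers: S8-C9 2.49 Å (bond order 0.36) and O6-C2 1.85 Å (bond order 0.47). On the mean the two forming and breaking bonds have come 43% of their way at the saddle point; the 205 steps of its class computed alike show a median of 42%, eight of ten between 40% and 44%: this step lies at the upper edge of that span, within a point of its end. Of these steps the half with a reaction energy of -11.7 kcal/mol or under has its saddle points at a median of 41%, the other half at 43%: 2 points apart, the more downhill half the less far along, but step by step the tie is weak (a correlation of +0.47 between reaction energy and progress; under +0.50): in this class the two halves do not part clearly; this step is of the more downhill half. Three classes, computed alike and ordered by their median reaction energies, each with that median and, behind it, the median of how far the bonds have come at its saddle points: 171 steps of the kind a 1,3-dipolar cycloaddition of a nitrile ylide to an alkene: -61.9 kcal/mol, 23%; this step's own class, 205 steps: -11.7 kcal/mol, 42%; 155 steps of the kind a 1,3-borotropic shift of an allylboron compound: +4.5 kcal/mol, 54%. In 0 of every 100 steps of this step's class the bond that stands in S8-C9's place is further along at the saddle point than the one in O6-C2's, in 77 the other way round; in 23 the two are level or no call can be made; for this step no call can be made. On a next step of this step's class allow for 2 points to either side of the class's median: eight of ten or more of its steps lie within that. At the more reliable ωB97M-V/def2-TZVP the median reaction energy for the 1,3-dipolar cycloaddition of a nitrile ylide to an alkene would be about -70 kcal/mol in place of -61.9 kcal/mol.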